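The bonds to make and break, as drawn in `CS[C:1](=[S:6])[O:7][CH2:5][CH2:4]N(C)C(C)=O>>CS[C:1]([SH:6])=[O:7].CC(=O)N(C)[CH:4]=[CH2:5]`, are H4-S6, H4-C4 and C5-O7. H4-S6 forms; H4-C4 and C5-O7 break. As drawn, from left to right, this step is a Chugaev elimination.

Note to self: go through the atoms one molecule at a time. The reactant `CS[C:1](=[S:6])[O:7][CH2:5][CH2:4]N(C)C(C)=O` is a single open chain. Its C1 carries three groups: S6 by a double bond, O7 by a single bond, and a methylthio group. O7 is joined to C5, a methylene carbon, and C5 is joined to C4, a second methylene carbon. H4 is one of the two hydrogens on C4. C4 also bears the nitrogen of an amide, and that nitrogen carries a methyl group and an acetyl group. So the amide nitrogen sits directly on the carbon that gives up H4. C5, the carbon that gives up O7, bears two hydrogens and is joined to C4.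

Two molecules come out. The product `CS[C:1](=[O:7])[SH:6]` keeps C1, S6, O7 and the methylthio group. Here O7 is the carbonyl oxygen on C1, and S6 is singly bonded to C1 and carries the former H4. The product `[CH2:5]=[CH:4]N(C)C(C)=O` keeps C4, C5 and the whole amide. C5 is now a terminal methylene carbon, and C4 holds the amide nitrogen and one hydrogen.

Now the remaining bookkeeping. O7-C1 rises to a double bond. C1-S6 drops to a single bond. C4-C5 rises to a double bond. With the three bonds from the opening, that makes six bonds that change in this one step. In plain terms, H4 moves from C4 to S6, and O7 parts from C5 while staying on C1. At the saddle point the reacting atoms form a ring of six atoms: C1, S6, H4, C4, C5 and O7. The methylthio group, the acetyl group and the methyl group on nitrogen stay untouched from one side of the reaction to the other, and no atom carries a formal charge on either side.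

At B3LYP-D3(BJ)/def2-SVP in the gas phase: electronic energies, counted from the minimum at the reactant end of the path; a bond's progress is the share made of its change in Wiberg bond order between the path's two ends. 42.1 kcal/mol is the barrier, -0.5 kcal/mol the reaction energy. The saddle point in numbers: H4-S6 1.84 Å (bond order 0.29), H4-C4 1.23 Å (bond order 0.60) and C5-O7 2.06 Å (bond order 0.32). On the mean the three forming and breaking bonds have come 44% of their way at the saddle point; the 61 steps of its class computed alike show a median of 45%, eight of ten between 40% and 51%: this step lies inside that span. Of these steps the half with a reaction energy of +3.3 kcal/mol or under has its saddle points at a median of 42%, the other half at 48%: in this class the bonds have come less far at the saddle points of the steps with the lower reaction energies; this step is of the half with the lower reaction energies. From class to class: of the 116 classes computed alike, the third whose median reaction energies are the most downhill (-107.7 kcal/mol to -31.9 kcal/mol) has its classes' saddle points at a median of 27%, the middle third 40%, the third at the uphill end (-6.0 kcal/mol to +37.8 kcal/mol) 51%; this step's class, at +3.3 kcal/mol, is of the last third; for related steps textbooks know this direction, the more downhill the earlier the saddle point, as the Hammond postulate. Eight of ten or more of the steps of this step's class keep within 6 points of its median; allow for as much on a next step of the class; less far the lower that next step's reaction energy.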